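`C=C([C:6](N)=[O:1])[CH2:2][OH:8]`

Six atoms make up the ring in which everything happens at the saddle point: C6, O1, H8, O8, C2 and H2. The starting material is `C=C(CO)C(N)=O`, an acrylamide skeleton with a hydroxymethyl group on the same alkene carbon that holds the amide. Written with labels it is `C=C([C:6](N)=[O:1])[CH2:2][OH:8]`. C2 is the carbon of the hydroxymethyl group and carries H2 and the hydroxyl oxygen O8, which in turn holds H8. C6 is the amide carbon, and O1 is its oxygen.

The product is `C=C([CH:2]=[O:8])[CH:6](N)[OH:1]`. Reading one drawing against the other, two hydrogens change places. C2-H2 breaks and C6-H2 forms, which puts a hydrogen on the former amide carbon. O8-H8 breaks and O1-H8 forms, which turns the amide oxygen into a hydroxyl group. C2-O8 rises to a double bond and gives an aldehyde, while C6-O1 drops to a single bond. The alcohol end is oxidised and the amide end is reduced within one molecule, and the alkene and the amino group are left as they were.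

How high is the barrier for moving both hydrogens across? What does the product cost against the starting material? How does the answer depend on the level chosen? A word on conventions comes before any energy: unless something else is named, an energy here is an electronic energy at B3LYP-D3(BJ)/def2-SVP in the gas phase, and a barrier is counted from the minimum at the reactant end of the path.

For the climb, the calculation finds a 68.6 kcal/mol barrier in electronic energy above the minimum at the reactant end of the path at B3LYP-D3(BJ)/def2-SVP in the gas phase. The product side comes out as a 15.5 kcal/mol reaction energy in electronic energy between the minima at the two ends of the path at B3LYP-D3(BJ)/def2-SVP in the gas phase.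

The remaining levels are single points on the same set of optimised structures. Taking the closest relative by name to begin with, set against B3LYP-D3(BJ)/def2-SVP, B3LYP/def2-SVP//B3LYP-D3(BJ)/def2-SVP raises the barrier, counted from the minimum at the reactant end of the path, by 1.3 kcal/mol, both in electronic energy in the gas phase. The number itself is a 69.9 kcal/mol barrier in electronic energy above the minimum at the reactant end of the path at B3LYP/def2-SVP//B3LYP-D3(BJ)/def2-SVP in the gas phase, and the step ends with a 15.6 kcal/mol reaction energy in electronic energy between the minima at the two ends of the path at B3LYP/def2-SVP//B3LYP-D3(BJ)/def2-SVP in the gas phase.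

Next in line, set against B3LYP-D3(BJ)/def2-SVP, M06-2X/def2-TZVP//B3LYP-D3(BJ)/def2-SVP raises the barrier, counted from the minimum at the reactant end of the path, by 5.9 kcal/mol, both in electronic energy in the gas phase. That corresponds to a 74.5 kcal/mol barrier in electronic energy above the minimum at the reactant end of the path at M06-2X/def2-TZVP//B3LYP-D3(BJ)/def2-SVP in the gas phase, alongside a 15.0 kcal/mol reaction energy in electronic energy between the minima at the two ends of the path at M06-2X/def2-TZVP//B3LYP-D3(BJ)/def2-SVP in the gas phase.

For the remaining one, set against B3LYP-D3(BJ)/def2-SVP, ωB97M-V/def2-TZVP//B3LYP-D3(BJ)/def2-SVP raises the barrier, counted from the minimum at the reactant end of the path, by 5.0 kcal/mol, both in electronic energy in the gas phase. Its reaction energy is computed as a 14.9 kcal/mol reaction energy in electronic energy between the minima at the two ends of the path at ωB97M-V/def2-TZVP//B3LYP-D3(BJ)/def2-SVP in the gas phase, and the hydrogen shuffle itself has a 73.5 kcal/mol barrier in electronic energy above the minimum at the reactant end of the path at ωB97M-V/def2-TZVP//B3LYP-D3(BJ)/def2-SVP in the gas phase.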